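Good, let us start at the board, and look at the reacting atoms before anything else. In `CC(=O)[C:4](C)=[N+:9]=[N-:7]` the carbon C4 carries a methyl group and an acetyl group. It is bonded to N9, which holds the formal positive charge, and N7 at the end of the chain holds the negative one. In `c1coc([C:2]#[CH:6])c1` the triple bond joins C2 and C6: C2 bears the furyl ring and C6 bears a hydrogen. Each molecule offers you two ends for bonding, C4 and N7 on one, C2 and C6 on the other.

How many ways can they meet? Two. On one path C4-C6 forms and N7-C2 forms. Its name is substituted carbon at nitrogen, as C2 with its furyl ring is bonded to N7 in the product. You draw it like this: `CC(=O)[C:4](C)=[N+:9]=[N-:7].c1coc([C:2]#[CH:6])c1>>CC(=O)[C@@:4]1(C)[N:9]=[N:7][C:2](c2ccco2)=[CH:6]1`. On the other path C4-C2 forms and N7-C6 forms, and its name is substituted carbon at carbon. Its equation is `CC(=O)[C:4](C)=[N+:9]=[N-:7].c1coc([C:2]#[CH:6])c1>>CC(=O)[C@:4]1(C)[N:9]=[N:7][CH:6]=[C:2]1c1ccco1`. Both products hold a five-membered ring, and in both you see C4 still carrying its methyl and acetyl groups.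

Which path should have the lower barrier? Think of a forecaster who saw only the structures. The forecaster reasoned that the furyl group would polarize the triple bond. It reasoned that the larger coefficients of both the filled and the empty orbital would sit on C6. The forecaster thought that C4 would carry the bulk of the filled-orbital density of the diazo unit. The strongest carbon-to-carbon interaction should then be C4 with C6, and N7 would then close onto C2. The forecaster argued that the furyl group would then stabilize both the transition state and the product by conjugation. The forecaster judged that C4 bonding to C6 would keep the furyl group away from the methyl and acetyl groups. The forecaster expected that the path with C4-C6 and N7-C2 would have the lower barrier. It also guessed a definite size for the gap between the two barriers.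

Energies are given in electronic energy at ωB97M-V/def2-TZVP//B3LYP-D3(BJ)/def2-SVP in the gas phase and a barrier is counted from the separated molecules, unless something else is named. The blind forecast that the substituted carbon at nitrogen path would have the lower barrier holds: the barrier in electronic energy above the separated molecules at ωB97M-V/def2-TZVP//B3LYP-D3(BJ)/def2-SVP in the gas phase on the substituted carbon at carbon path, 16.7 kcal/mol, is higher than that on the substituted carbon at nitrogen path, 14.1 kcal/mol. As for the size of the gap, the blind forecast of 3.0 kcal/mol for the gap by which the substituted carbon at nitrogen path would lie below the other, both barriers taken in electronic energy above the separated molecules at ωB97M-V/def2-TZVP//B3LYP-D3(BJ)/def2-SVP in the gas phase, came out 0.4 kcal/mol too large, which counts as a hit. The substituted carbon at nitrogen path is favoured over the substituted carbon at carbon path, of the paths computed: the barrier in electronic energy above the separated molecules at ωB97M-V/def2-TZVP//B3LYP-D3(BJ)/def2-SVP in the gas phase of the substituted carbon at nitrogen path lies 2.6 kcal/mol below that of the substituted carbon at carbon path.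

Now, what do the two saddle points look like? In both, the reacting atoms form a ring of five atoms, and in both the carbonyl of the acetyl group is s-trans to the reacting C4-N9 double bond. Take the path in which C4 meets C6. The optimised structure has C4-C6 at 2.19 Å and N7-C2 at 2.32 Å at the transition state of the substituted carbon at nitrogen path. Now turn to the other path, in which C4 meets C2. The saddle point there shows C4-C2 at 2.36 Å and N7-C6 at 2.12 Å at the transition state of the substituted carbon at carbon path.

You will want a measure for these bonds. The bond orders are of Wiberg's kind, in the IAO basis, at B3LYP-D3(BJ)/def2-SVP. How far have the forming bonds come? The mean share of their change in bond order that the two forming bonds have made at the transition state of the substituted carbon at carbon path, 28%, and that at the transition state of the substituted carbon at nitrogen path, 27%, are about the same. The transition state is early in both paths.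

How evenly do the two forming bonds move? The synchronicity at the transition state of the substituted carbon at nitrogen path, 0.86, is smaller than that at the transition state of the substituted carbon at carbon path, 0.94. N7-C6 and C4-C2 are about equally far along at the transition state of the substituted carbon at carbon path.

What about the two products? The reaction energy in electronic energy between the separate, relaxed molecules of the two sides at ωB97M-V/def2-TZVP//B3LYP-D3(BJ)/def2-SVP in the gas phase on the substituted carbon at nitrogen path, -52.5 kcal/mol, is higher than that on the substituted carbon at carbon path, -53.9 kcal/mol.

You can finish with the pair of barriers from the method that gave the geometries, where the barrier in electronic energy above the separated molecules at B3LYP-D3(BJ)/def2-SVP in the gas phase on the substituted carbon at carbon path, 12.6 kcal/mol, is higher than that on the substituted carbon at nitrogen path, 10.9 kcal/mol.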